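In `COC(=O)c1ccc(/[CH:5]=[CH:7]/[CH2:2][O:3][CH:6]=[CH2:1])cc1` the chain runs from the vinyl group of C1 and C6 through the ether oxygen O3 and the methylene carbon C2 to the alkene of C7 and C5. C5 bears a benzene ring whose para position holds a methyl ester group. In the product `COC(=O)c1ccc([C@H:5]([CH2:1][CH:6]=[O:3])[CH:7]=[CH2:2])cc1` the bond C1-C5 forms and the bond O3-C2 breaks. C6-O3 rises to a double bond, and so an aldehyde appears. C2-C7 rises to a double bond as a terminal vinyl group. C1-C6 drops to a single bond. C7-C5 drops to a single bond, which leaves C5 a saturated carbon between the ring and the vinyl group. At the transition state the reacting atoms form a ring of six atoms in a chair shape.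

The forecaster reasoned that trading an ether linkage and an alkene for a carbonyl group should release energy. It reasoned that the alkene next to the benzene ring would give up its conjugation, so that the release should be eroded. For the barrier, the forecaster thought that the aryl group on C5 would spread out whatever radical or charge character develops there, which should bring the barrier somewhat under that of an unsubstituted allyl vinyl ether. The forecaster argued that no large rate enhancement should follow, since it pictured no donor or acceptor group directly on the carbons that join.

A convention comes before the energies: energies are given in electronic energy at ωB97M-V/def2-TZVP//B3LYP-D3(BJ)/def2-SVP in the gas phase, unless something else is named, and a barrier is counted from the reactant at its lowest located minimum. For the two sides of the step the calculation finds a -14.2 kcal/mol reaction energy in electronic energy between the separate, relaxed molecules of the two sides at ωB97M-V/def2-TZVP//B3LYP-D3(BJ)/def2-SVP in the gas phase. On that quantity, the blind forecast of -18.0 kcal/mol for the reaction energy in electronic energy between the separate, relaxed molecules of the two sides at ωB97M-V/def2-TZVP//B3LYP-D3(BJ)/def2-SVP in the gas phase came out 3.8 kcal/mol too low. The height of the saddle point depends on the method applied to the same geometries: the barrier in electronic energy above the reactant at its lowest located minimum in the gas phase, always with the saddle point and the minima on both sides as optimised at B3LYP-D3(BJ)/def2-SVP, comes to 28.5 kcal/mol at B3LYP-D3(BJ)/def2-SVP, 30.5 kcal/mol at B3LYP/6-31G(d), 26.2 kcal/mol at B3LYP-D3(BJ)/6-31G(d) and 33.7 kcal/mol at ωB97M-V/def2-TZVP. The blind forecast of 27.5 kcal/mol for the barrier in electronic energy above the reactant at its lowest located minimum at ωB97M-V/def2-TZVP//B3LYP-D3(BJ)/def2-SVP in the gas phase came out 6.2 kcal/mol too low. Against the geometry's own method, in electronic energy in the gas phase, the change from B3LYP-D3(BJ)/def2-SVP to B3LYP/6-31G(d)//B3LYP-D3(BJ)/def2-SVP raises the barrier, counted from the reactant at its lowest located minimum, by 2.0 kcal/mol. With the dispersion correction kept, in electronic energy in the gas phase, the change from B3LYP-D3(BJ)/def2-SVP to B3LYP-D3(BJ)/6-31G(d)//B3LYP-D3(BJ)/def2-SVP lowers the barrier, counted from the reactant at its lowest located minimum, by 2.3 kcal/mol.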